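Seeing an alkene that must give up two hydrogens, the forecaster thought of a transfer of both hydrogens in one cyclic movement. What the structures themselves show is this: partner A is `[CH2:5]=[CH:2]C`, which bears C2, H2, C5 and H5, and partner B is `N=[C:8]=[NH:6]`, which bears N6 and C8. H2 leaves C2 and goes to C8, H5 leaves C5 and goes to N6. The bonds C2-H2 and C5-H5 break, and C8-H2 and N6-H5 form. The products as drawn are `C#CC` and `[H]/N=C/N`.

How high would the climb be? The forecaster reasoned that taking hydrogen from an alkene costs much energy and that the gain on the other side would repay only a part of it. It reasoned that two strong bonds from vinylic carbon to hydrogen would have to be broken at once. The methyl group on C2 was expected to give almost no help. The barrier should therefore be very high, in the forecaster's view.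

Where on the path would the saddle point lie? The forecaster argued that a step costing so much energy should have a transition state that looks like the products. Both hydrogens were expected to be mostly handed over there.

Which lengths would go with that? The forecaster judged that nitrogen would be the better receiver of a hydrogen. The bond from C5 to H5 should then be long at the saddle point, and the new bond from N6 to H5 should be short.

Now to the computed structure. The reacting atoms form a ring of six atoms at the saddle point, and the path runs in one stage.

The bond to ask about next is the one that H5 leaves. It starts from a C5-H5 distance of 1.09 Å at the reactant end of the path, and the optimised saddle point has a C5-H5 distance of 1.44 Å at the transition state. The forecast of 1.48 Å for C5-H5 is 0.04 Å longer than the calculated value and counts as a hit.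

The same hydrogen is on its way to nitrogen. The calculation finds an N6-H5 distance of 1.23 Å, on the way to an N6-H5 distance of 1.01 Å at the product end of the path. As for this length, the blind forecast of 1.22 Å for N6-H5 at the transition state is 0.01 Å shorter than the calculated value and counts as a hit.

The other hydrogen travels from carbon to carbon. At the saddle point it sits between a C2-H2 distance of 1.35 Å and a C8-H2 distance of 1.33 Å.

What does the climb cost? A convention comes before any energy: energies are given in electronic energy at M06-2X/def2-TZVP//B3LYP-D3(BJ)/def2-SVP in the gas phase, unless something else is named, and a barrier is counted from the complex of the two partners. The splitting into parts is done from the separated molecules: the 64.5 kcal/mol of electronic energy to distort partner A, the 29.3 kcal/mol of electronic energy to distort partner B and the electronic interaction energy of -32.0 kcal/mol between them add up to the barrier of 61.8 kcal/mol in electronic energy above the separated molecules at B3LYP-D3(BJ)/def2-SVP in the gas phase. Between the ends of the path the calculation places a 14.5 kcal/mol reaction energy in electronic energy between the minima at the two ends of the path at M06-2X/def2-TZVP//B3LYP-D3(BJ)/def2-SVP in the gas phase. From the complex, the saddle point stands at a barrier of 72.8 kcal/mol in electronic energy above the complex of the two partners at M06-2X/def2-TZVP//B3LYP-D3(BJ)/def2-SVP in the gas phase. On the height of the climb, the blind forecast of 68.0 kcal/mol for the barrier in electronic energy above the complex of the two partners at M06-2X/def2-TZVP//B3LYP-D3(BJ)/def2-SVP in the gas phase lies 4.8 kcal/mol under the calculated value.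

How far have the bonds come at the top? A word on the measures is needed here: the bond orders are of Wiberg's kind, in the IAO basis and the charges are IAO charges, at B3LYP-D3(BJ)/def2-SVP. For the hydrogen that goes to nitrogen, C5-H5 has covered 61% of the way to its product bond order at the transition state, and N6-H5 has covered 59% of the way to its product bond order. For the hydrogen that goes to carbon, C2-H2 has covered 52% of the way to its product bond order, and C8-H2 has covered 52% of the way to its product bond order. Over all of them, on average the four forming and breaking bonds stand at 56% of their change in bond order. The blind forecast that the transition state would be late does not hold: this is a central transition state.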